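In `COC(=O)N[C:3](COC/[CH:2]=[CH:1]/[CH:4]=[CH2:6])=[CH2:8]>>COC(=O)N[C@:3]12COC[C@@H:2]1[CH:1]=[CH:4][CH2:6][CH2:8]2`, which bonds have to be made and broken, and how far along its path does the saddle point lie?

C6-C8 and C2-C3 are the two bonds that have to be made. No bond breaks outright. C6-C4, C1-C2 and C8-C3 each drop to a single bond, and C4-C1 rises to a double bond. As drawn, from left to right, this step is an intramolecular Diels-Alder reaction.

Let us go through the reactant slowly, atom by atom. It is one open chain, and that chain carries both partners of the reaction. The diene is the run of four carbons C2, C1, C4 and C6, with its two double bonds, C1-C2 and C6-C4, joined through the single bond C4-C1. C6 is a bare methylene end: it bears two hydrogens and no other group. C2 bears one hydrogen and a methylene group, and that methylene group is bound to an ether oxygen.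

The dienophile is the double bond C8-C3. C8 is also a bare methylene end. C3 bears no hydrogen. It carries two groups: a nitrogen and a methylene group. That nitrogen belongs to a methyl carbamate: it holds one hydrogen and a carbonyl carbon, and the carbonyl carbon bears a methoxy group. The methylene group on C3 is bound to the same ether oxygen that we met on the side of C2. So C2 and C3 are linked by a tether of three atoms: methylene, oxygen, methylene.

Now look at the product. Two rings share the bond C2-C3. The five-membered ring consists of C3, a methylene group, the oxygen, a methylene group and C2. The six-membered ring consists of C2, C1, C4, C6, C8 and C3, and all six of its members are carbon. Its one double bond is C4-C1. C6 and C8 are now two neighbouring methylene groups. C2 keeps its hydrogen and stands at one ring fusion. C3 stands at the other ring fusion and keeps the carbamate nitrogen, so it bears no hydrogen. The carbamate group and the ether oxygen stay as they were drawn in the reactant, and both C2 and C3 are drawn as stereocentres in the product.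

A bond's progress is the share made of its change in Wiberg bond order from end to end of the path; the energies, electronic, in the gas phase, at B3LYP-D3(BJ)/def2-SVP, count from the minimum at the reactant end of the path. 20.4 kcal/mol is the barrier, -28.6 kcal/mol the reaction energy. The saddle point has C6-C8 at 2.10 Å (bond order 0.48) and C2-C3 at 2.38 Å (bond order 0.26). At the saddle point the two forming bonds have come 37% of their way on the mean; its class, 166 steps computed alike, has a median of 35%, with eight of ten from 33% to 38%: this step lies at the upper edge of that span, within a point of its end. Up to a reaction energy of -36.3 kcal/mol, their median, these steps make up the more downhill half, with saddle points at a median of 34%; the other half at 37%: in this class the bonds have come less far at the saddle points of the more downhill steps; this step is of the less downhill half. The 87 classes computed alike, cut in three by their median reaction energies: in the most downhill third (-107.9 kcal/mol to -31.5 kcal/mol) the classes' saddle points lie at a median of 27%, in the middle third at 39%, in the third at the uphill end (-9.5 kcal/mol to +39.7 kcal/mol) at 51%; this step's class, at -36.3 kcal/mol, is of the first third; for related steps textbooks know this direction, the more downhill the earlier the saddle point, as the Hammond postulate. A next step of this step's class has 3 points to allow for around the class's median: eight of ten or more of its steps keep within that; less far the more downhill that next step is.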